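`O=[N+]([O-])c1cccc([N+:1]#[C-:9])c1.C[c:8]1[n:4][n:11][c:3](C)[n:10][n:5]1`

Look first at what sits on the reacting atoms. The isocyanide ends in C9, which is bonded to N1 alone, and N1 carries a benzene ring with a nitro group in the meta position. In the tetrazine ring, C3 and C8 each carry a methyl group. C3 has N10 and N11 as its ring neighbours, and C8 has N4 and N5. Here is the reaction as drawn: `O=[N+]([O-])c1cccc([N+:1]#[C-:9])c1.C[c:8]1[n:4][n:11][c:3](C)[n:10][n:5]1>>C[C@:8]12/[C:9](=[N:1]\c3cccc([N+](=O)[O-])c3)[C@:3](C)([N:11]=[N:4]1)[N:10]=[N:5]2`

What must change? Two bonds form, C9-C8 and C9-C3, and both of them end on the isocyanide carbon. C9 now bridges the two ring carbons, and each of those carbons has four single bonds. N5-N10 rises to a double bond, and so does N11-N4. N1 stays on C9, joined to it by a double bond in the product.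

The step drawn here, read from left to right, is a [4+1] cycloaddition of an isocyanide to a 1,2,4,5-tetrazine.

The saddle point and the minima on both sides were optimised at B3LYP-D3(BJ)/def2-SVP, and each other level you meet here is a single point on those geometries. So two questions stand open. How high is the barrier? And what number does each level give for it?

the level is B3LYP-D3(BJ)/def2-SVP in the gas phase and the energies are given in electronic energy, unless something else is named; a barrier is counted from the separated molecules. For the geometry's own level, the calculation arrives at a barrier of 14.2 kcal/mol in electronic energy above the separated molecules at B3LYP-D3(BJ)/def2-SVP in the gas phase. Between the two sides of the step stands a reaction energy in electronic energy between the separate, relaxed molecules of the two sides at B3LYP-D3(BJ)/def2-SVP in the gas phase that comes to -9.0 kcal/mol.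

Now keep the basis set and strike out the dispersion term. That single point carries a barrier of 19.7 kcal/mol in electronic energy above the separated molecules at B3LYP/def2-SVP//B3LYP-D3(BJ)/def2-SVP in the gas phase. For the two sides, you get a reaction energy in electronic energy between the separate, relaxed molecules of the two sides at B3LYP/def2-SVP//B3LYP-D3(BJ)/def2-SVP in the gas phase that comes to -0.4 kcal/mol. At B3LYP-D3(BJ)/def2-SVP, in electronic energy, the D3(BJ) dispersion term lowers the barrier, counted from the separated molecules, by 5.5 kcal/mol.

Next, put the dispersion term back and change the basis set. This single point carries a barrier of 13.4 kcal/mol in electronic energy above the separated molecules at B3LYP-D3(BJ)/6-31G(d)//B3LYP-D3(BJ)/def2-SVP in the gas phase. The two sides of the step are separated by a reaction energy in electronic energy between the separate, relaxed molecules of the two sides at B3LYP-D3(BJ)/6-31G(d)//B3LYP-D3(BJ)/def2-SVP in the gas phase that comes to -10.9 kcal/mol. Set against the geometry's own level, going from B3LYP-D3(BJ)/def2-SVP to B3LYP-D3(BJ)/6-31G(d)//B3LYP-D3(BJ)/def2-SVP, in electronic energy in the gas phase, moves the barrier, counted from the separated molecules, by 0.8 kcal/mol, which counts as about the same.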